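`C=[C:2](C)[N:3](C[CH:9]=[O:6])[NH2:1]>>[H]/[N:1]=[N:3]/C[CH:9]([OH:6])[C:2](=C)C`

As drawn, the reactant is a hydrazine. One nitrogen carries an isopropenyl group and a methylene group that ends in an aldehyde, and the other nitrogen is an amino group. In the product the isopropenyl group stands on a carbinol carbon, next to a methylene group that carries a diazene. C2-C9 and O6-H1 form; N3-C2 and N1-H1 break. At the transition state the reacting atoms form a ring of six atoms.

Reactant end of the path, transition state, product end: in that order, the Wiberg orders (IAO basis, at B3LYP-D3(BJ)/def2-SVP) of the bonds that change: C2-C9 0.00, 0.48, 0.98; O6-H1 0.00, 0.14, 0.80; N3-C2 1.12, 0.35, 0.00; N1-H1 0.91, 0.75, 0.07; N3-N1 1.02, 1.43, 1.96; C9-O6 1.94, 1.45, 0.99. N3-C2 joins the isopropenyl carbon to the substituted nitrogen, and O6-H1 joins the aldehyde oxygen to a hydrogen of the amino group; at the transition state N3-C2, which breaks, has gone through 69% of its change in bond order, the most among the bonds that form or break, and O6-H1, which forms, through 17%, the least. A synchronicity of 1 would mean that the bonds that form or break (C2-C9, O6-H1, N3-C2 and N1-H1) have all gone through the same share of their change in bond order at the transition state; it is 0.64, and the bonds that only change their order are not counted in it.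

In e, and once more in the order reactant end of the path, transition state, product end, the named atoms bear these IAO charges, at B3LYP-D3(BJ)/def2-SVP: C2 0.11, -0.02, 0.00; N3 -0.09, -0.08, -0.11; N1 -0.45, -0.28, -0.27; H1 0.24, 0.26, 0.33; O6 -0.37, -0.52, -0.55; C9 0.25, 0.17, 0.09. O6 is the oxygen of the aldehyde group in the reactant and the hydroxyl oxygen in the product, and on the way to the transition state O6 has become more negative by 0.15 e: the largest such shift among the named atoms. N1 is the terminal nitrogen, bonded to N3 and, in the reactant, to two hydrogens, of which H1 is one; among the named atoms N1 has become more positive by 0.17 e on the way to the transition state, more than any other. Reactant end of the path, transition state, product end: in that order, the sum of the Wiberg orders of the changing bonds that end at one atom: O6 (O6-H1 and C9-O6): 1.94, 1.59, 1.79, the transition state's the lowest of the three; N1 (N1-H1 and N3-N1): 1.93, 2.18, 2.03, the transition state's the highest of the three.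

For this shift of the isopropenyl group from nitrogen to the carbonyl carbon, with H1 passing from the amino group to the oxygen, the calculation gives a barrier of 69.8 kcal/mol in electronic energy above the minimum at the reactant end of the path at ωB97M-V/def2-TZVP//B3LYP-D3(BJ)/def2-SVP in the gas phase.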